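The diene `[CH2:2]=[CH:4]/[CH:8]=[CH:5]/OC(C)=O` carries an ester group, attached through oxygen, on its terminal carbon C5, and its other terminus, C2, is a methylene end. The inner carbons C8 and C4 carry hydrogen alone. The second molecule, `C/[CH:9]=[CH:6]/C#N`, has a cyano group on C6 and a methyl group on C9. Two bonds form, and the fork lies in how the ends pair up. On the ortho paths C2-C9 and C5-C6 form, and on the meta paths C2-C6 and C5-C9 form. In every case C4-C8 rises to a double bond, while C2-C4, C8-C5 and C6-C9 drop to single bonds. Each pairing has an endo and an exo form, and at the transition state of all four paths the reacting atoms form a ring of six atoms. The endo ortho path leads to `CC(=O)O[C@H]1C=CC[C@H](C)[C@H]1C#N`, the endo meta path to `CC(=O)O[C@H]1C=CC[C@@H](C#N)[C@@H]1C`, the exo meta path to `CC(=O)O[C@H]1C=CC[C@H](C#N)[C@H]1C` and the exo ortho path to `CC(=O)O[C@H]1C=CC[C@@H](C)[C@@H]1C#N`.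

From the structures, the forecaster reasoned that the ortho pairing would be the electronically matched one, joining the carbon next to the donor oxygen to the carbon next to the acceptor. The ortho paths should also keep the methyl group away from C5, pairing C9 with the unsubstituted C2. The meta paths should lose that match and should bring C9 into direct contact with the ester-bearing C5. Within each pairing the forecaster expected that the endo path would lie slightly below the exo path. The cyano group should interact there with the developing diene pi system. The forecaster expected that the barriers would rise from endo ortho through exo ortho and endo meta to exo meta.

The level is ωB97M-V/def2-TZVP//B3LYP-D3(BJ)/def2-SVP in the gas phase and the energies are given in electronic energy, unless something else is named; a barrier is counted from the separated molecules. The blind forecast that the barriers would rise in the order the endo ortho path, the exo ortho path, the endo meta path and the exo meta path does not hold: in rising order of the barrier in electronic energy above the separated molecules at ωB97M-V/def2-TZVP//B3LYP-D3(BJ)/def2-SVP in the gas phase: the endo ortho path, 18.9 kcal/mol, and the exo meta path, 19.9 kcal/mol, about the same; the exo ortho path, 21.2 kcal/mol, and the endo meta path, 21.7 kcal/mol, about the same.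

The barrier in electronic energy above the separated molecules at ωB97M-V/def2-TZVP//B3LYP-D3(BJ)/def2-SVP in the gas phase of the endo ortho path and that of the exo meta path lie 1.0 kcal/mol apart, which counts as about the same. Accordingly, the endo ortho path and the exo meta path lie too close to name a winner. Within the ortho pairing, the barrier in electronic energy above the separated molecules at ωB97M-V/def2-TZVP//B3LYP-D3(BJ)/def2-SVP in the gas phase of the endo ortho path lies 2.3 kcal/mol below that of the exo ortho path. Along the endo forms, the barrier in electronic energy above the separated molecules at ωB97M-V/def2-TZVP//B3LYP-D3(BJ)/def2-SVP in the gas phase of the endo meta path lies 2.8 kcal/mol above that of the endo ortho path. Across all four paths the calculation shows a range of 2.8 kcal/mol between the lowest and the highest value of the barrier in electronic energy above the separated molecules at ωB97M-V/def2-TZVP//B3LYP-D3(BJ)/def2-SVP in the gas phase in the series.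

How far have the new bonds come at each transition state? Bond orders are Wiberg bond orders in the IAO basis, at B3LYP-D3(BJ)/def2-SVP. The transition state is early in all four paths. The ortho pairing has C2-C9 and C5-C6 as its forming bonds. C2-C9 has made 44% of its change in bond order at the transition state of the endo ortho path, and C5-C6 has made 26% of its change in bond order. The exo form of this pairing has the same two bonds. C2-C9 has made 43% of its change in bond order at the transition state of the exo ortho path, and C5-C6 has made 28% of its change in bond order. The meta pairing has C2-C6 and C5-C9 as its forming bonds. C2-C6 has made 35% of its change in bond order at the transition state of the endo meta path, and C5-C9 has made 37% of its change in bond order. At the transition state of the endo meta path, C5-C9 and C2-C6 are about equally far along. The exo form of the meta pairing has the same two bonds. C2-C6 has made 34% of its change in bond order at the transition state of the exo meta path, and C5-C9 has made 39% of its change in bond order. For the four transition states side by side, in rising order of the synchronicity at the transition state: the endo ortho path, 0.75, and the exo ortho path, 0.78, about the same; the exo meta path, 0.93, and the endo meta path, 0.97, about the same.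

The products close the comparison of the paths. The ortho pairing shows a reaction energy on the endo ortho path of -45.3 kcal/mol in electronic energy between the separate, relaxed molecules of the two sides at ωB97M-V/def2-TZVP//B3LYP-D3(BJ)/def2-SVP in the gas phase. Its exo form shows a reaction energy on the exo ortho path of -45.3 kcal/mol in electronic energy between the separate, relaxed molecules of the two sides at ωB97M-V/def2-TZVP//B3LYP-D3(BJ)/def2-SVP in the gas phase. The meta pairing shows a reaction energy on the endo meta path of -44.8 kcal/mol in electronic energy between the separate, relaxed molecules of the two sides at ωB97M-V/def2-TZVP//B3LYP-D3(BJ)/def2-SVP in the gas phase. Its exo form shows a reaction energy on the exo meta path of -46.1 kcal/mol in electronic energy between the separate, relaxed molecules of the two sides at ωB97M-V/def2-TZVP//B3LYP-D3(BJ)/def2-SVP in the gas phase.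

The method used for the geometries has barriers of its own. The calculation there comes to a 12.4 kcal/mol barrier in electronic energy above the separated molecules at B3LYP-D3(BJ)/def2-SVP in the gas phase on the endo ortho path. Next stands a 15.9 kcal/mol barrier in electronic energy above the separated molecules at B3LYP-D3(BJ)/def2-SVP in the gas phase on the endo meta path. Beside it stands a 13.8 kcal/mol barrier in electronic energy above the separated molecules at B3LYP-D3(BJ)/def2-SVP in the gas phase on the exo meta path. The set ends with a 14.9 kcal/mol barrier in electronic energy above the separated molecules at B3LYP-D3(BJ)/def2-SVP in the gas phase on the exo ortho path.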